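A: Here is the step: `O=[S:4]1(=O)[CH2:9][CH:10]=[CH:5][CH:6]=[C:2](C(F)F)[CH2:8]1>>O=[S:4]=O.FC(F)[C:2](/[CH:6]=[CH:5]\[CH:10]=[CH2:9])=[CH2:8]`.

B: What was the forecaster's first thought on seeing those structures?

A: The forecaster pictured C8-S4 and C9-S4 stretching in one event, with C8 and C9 expected to flatten and join the conjugated system.

B: The step drawn here, read from left to right, is a cheletropic loss of sulfur dioxide from a 2,7-dihydrothiepine 1,1-dioxide to a hexa-1,3,5-triene whose middle double bond is cis along the chain.

A: Now read the drawing with me. The ring of the reactant is seven-membered. S4 carries two oxygens and is bonded to C8 and C9. C2 bears the difluoromethyl group and is joined to C8 and C6.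

B: And what has to change in the drawing?

A: C8-S4 and C9-S4 break, and sulfur dioxide leaves. C9-C10, C5-C6 and C2-C8 rise to double bonds. C10-C5 and C6-C2 drop to single bonds. The six carbons stay behind as an open chain, running from C8 through C2, C6, C5 and C10 to C9.

B: What did the forecaster make of the climb?

A: The forecaster reasoned that the cost would lie in breaking two fairly strong carbon-sulfur bonds, and that the developing conjugation would repay only part of it.

B: Would the two bonds to sulfur stretch alike?

A: The forecaster expected C8-S4 to be somewhat longer than C9-S4. It reasoned that radical or allylic character developing at C8 should be slightly better stabilised by the substituted C2. It also argued that the difluoromethyl group would weaken C8-S4 a little by inductive withdrawal.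

B: And the look of the transition state?

A: The forecaster judged that both bonds would be roughly midway and the conjugation only partly developed, and that the transition state should therefore be central.

B: Then let us turn to the calculation. What kind of point is the saddle?

A: It carries a single imaginary frequency of 287i cm-1, and the path has a single stage.

B: Take C9-S4.

A: The optimised structures have C9-S4 at 1.85 Å at the reactant end of the path and C9-S4 at 2.25 Å at the transition state. The forecast of 2.28 Å for C9-S4 came out 0.03 Å too long, which counts as a hit.

B: And the bond on the other side of sulfur?

A: For this one the structures show C8-S4 at 1.85 Å at the reactant end of the path and C8-S4 at 2.46 Å at the transition state. The forecast of 2.40 Å for C8-S4 came out 0.06 Å too short, which counts as a hit.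

B: How is the motion of the imaginary mode shared out?

A: C9-S4 makes up 63% of the stretching of the two breaking bonds in the imaginary mode, and C8-S4 makes up 37% of the stretching of the two breaking bonds in the imaginary mode.

B: What do the electrons do meanwhile?

A: By bond order is meant the Wiberg bond order in the IAO basis, by charge the IAO charge, at B3LYP-D3(BJ)/def2-SVP. The saddle point has a bond order of 0.33 for C9-S4 at the transition state and a bond order of 0.23 for C8-S4. C9-S4 stands at 56% of its change in bond order, and C8-S4 stands at 69% of its change in bond order.

B: What about the carbon chain?

A: The three bonds drawn double in the triene come in with a bond order of 1.46 for C9-C10, a bond order of 1.52 for C5-C6 and a bond order of 1.53 for C2-C8. The two drawn single there have a bond order of 1.35 for C10-C5 and a bond order of 1.28 for C6-C2.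

B: Where does that put the saddle point on the path?

A: The two breaking bonds have made 63% of their change in bond order on average. The calculation also assigns a synchronicity of 0.90 at the transition state. The blind forecast that the transition state would be central does not hold: the transition state is late.

B: And the charges on the atoms that part company?

A: S4 carries a charge of 1.91 e on S4 at the reactant end of the path and a charge of 1.49 e on S4 at the transition state. The two carbons bonded to it have a charge of -0.45 e on C9 at the reactant end of the path and a charge of -0.34 e on C9 at the transition state, then a charge of -0.45 e on C8 at the reactant end of the path and a charge of -0.31 e on C8 at the transition state.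

B: Now the energies.

A: Energies are given in free energy (low modes after Grimme, 1 M) at ωB97M-V/def2-TZVP//B3LYP-D3(BJ)/def2-SVP in the gas phase, unless something else is named, and a barrier is counted from the reactant at its lowest located minimum. For the step as a whole the calculation arrives at an 8.0 kcal/mol reaction energy in free energy (low modes after Grimme, 1 M) between the separate, relaxed molecules of the two sides at ωB97M-V/def2-TZVP//B3LYP-D3(BJ)/def2-SVP in the gas phase.

B: Does a continuum medium move the barrier?

A: Going from the gas phase to the SMD (solvation model based on density) continuum model of acetonitrile at B3LYP-D3(BJ)/def2-SVP, in electronic energy, moves the barrier, counted from the reactant at its lowest located minimum, by 0.1 kcal/mol, which counts as about the same. Going from the gas phase to the SMD (solvation model based on density) continuum model of toluene at B3LYP-D3(BJ)/def2-SVP, in electronic energy, moves the barrier, counted from the reactant at its lowest located minimum, by 0.1 kcal/mol, which counts as about the same.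

B: And how high is the barrier across the functionals?

A: On the geometries optimised at B3LYP-D3(BJ)/def2-SVP, the saddle point's and those of the minima on both sides, the barrier in free energy (low modes after Grimme, 1 M) above the reactant at its lowest located minimum in the gas phase comes to 18.5 kcal/mol at B3LYP-D3(BJ)/def2-SVP, 23.1 kcal/mol at B3LYP-D3(BJ)/def2-TZVP, 31.7 kcal/mol at PBE0-D3(BJ)/def2-TZVP, 28.6 kcal/mol at ωB97X-D/def2-SVP and 34.9 kcal/mol at ωB97M-V/def2-TZVP. The blind forecast of 31.0 kcal/mol for the barrier in free energy (low modes after Grimme, 1 M) above the reactant at its lowest located minimum at ωB97M-V/def2-TZVP//B3LYP-D3(BJ)/def2-SVP in the gas phase came out 3.9 kcal/mol too low.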